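`c1coc([CH2:8][OH:1])n1.C1CC1[CH:4]=[O:5]>>c1coc([CH:8]=[O:1])n1.C1CC1[CH2:4][OH:5]`

`C1COC([CH2:8][OH:1])O1.C1CC1[CH:4]=[O:5]>>C1COC([CH:8]=[O:1])O1.C1CC1[CH2:4][OH:5]`

The two reactions shown share their class: either one, taken from left to right as drawn, is an uncatalysed transfer of two hydrogens from an alcohol to a carbonyl group.

Start with what both reactions share. On the left-hand side, the oxazol-2-yl member and the 1,3-dioxolan-2-yl member have the same aldehyde: a cyclopropane ring carrying C4, with O5 double-bonded to C4. On the right-hand side, both have the same primary alcohol, with the cyclopropane ring on C4 and O5 as its hydroxyl oxygen. The other left-hand molecule in each member is also a primary alcohol: C8 bears O1 and H8, and O1 bears H1. Its right-hand counterpart is an aldehyde, with O1 double-bonded to C8.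

Reading across, H8-C4 and H1-O5 are new bonds on the right-hand side, while H8-C8 and O1-H1 are lost. C8-O1 rises to a double bond, and C4-O5 drops to a single bond.

The one group that changes is the ring on C8. In the oxazol-2-yl member it is an oxazole ring of five atoms, one of them oxygen and one nitrogen, joined to C8 through the carbon between those two. In the 1,3-dioxolan-2-yl member it is a saturated ring of five atoms, two of them oxygen, joined to C8 through the carbon between those two. In each member, the ring sits directly on C8, an atom whose bonds change: on the alcohol carbon on the left-hand side and on the aldehyde carbon on the right-hand side.

At neither level is a structure relaxed again: reactants and products stand as optimised at B3LYP-D3(BJ)/def2-SVP; what is compared throughout is the electronic reaction energy in the gas phase; a reaction energy is, for both members, the difference between the separate, relaxed molecules of the two sides, left-hand side subtracted from right-hand side; a difference of 1.0 kcal/mol or less is too close to call; above that, the lower reaction energy is the more negative or less positive one.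

At B3LYP-D3(BJ)/def2-SVP, 4.5 kcal/mol is computed as the reaction energy of the oxazol-2-yl member, 9.7 kcal/mol as that of the 1,3-dioxolan-2-yl member; the oxazol-2-yl member's reaction energy is the lower of the two, by 5.2 kcal/mol.

For the reaction energy at ωB97M-V/def2-TZVP the calculation returns 5.7 kcal/mol for the oxazol-2-yl member and 8.3 kcal/mol for the 1,3-dioxolan-2-yl member: the oxazol-2-yl member is lower in reaction energy by 2.6 kcal/mol.

The 1,3-dioxolan-2-yl member's reaction energy less the oxazol-2-yl member's equals the energy of an exchange on paper, in which the 1,3-dioxolan-2-yl member's reaction runs forwards and the oxazol-2-yl member's backwards.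

Putting ωB97M-V/def2-TZVP in place of B3LYP-D3(BJ)/def2-SVP shifts the oxazol-2-yl member's reaction energy by +1.2 kcal/mol and the 1,3-dioxolan-2-yl member's by -1.4 kcal/mol; the difference reads +5.2 kcal/mol at B3LYP-D3(BJ)/def2-SVP and +2.6 kcal/mol at ωB97M-V/def2-TZVP and so changes by 2.6 kcal/mol.

The count for this class covers 249 pairs built from 225 reactions: this change of level shifts a reaction energy by 0.6 kcal/mol and the difference within a pair by 0.5 kcal/mol, median sizes; in eight pairs out of ten the difference changes by at most 1.2 kcal/mol; a lower member is named at B3LYP-D3(BJ)/def2-SVP in 157 pairs; at ωB97M-V/def2-TZVP that member stays lower in 139, gives way in none, and the call is too close in 18; that count includes this pair.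

If the pair is a new one of this class, carry the difference at B3LYP-D3(BJ)/def2-SVP over unchanged; eight times out of ten the difference at ωB97M-V/def2-TZVP lies within 1.2 kcal/mol of that; in 139 of the 157 ranked pairs the lower member stays the same; the 0.5 kcal/mol of a difference compares with 0.6 kcal/mol for a reaction energy on its own: larger, though not double; the 1.2 kcal/mol reflects how the differences scatter, not how accurate either level is.

The rule, applied to this pair, misses by 2.6 kcal/mol, outside the 1.2 kcal/mol allowed; the ranking is the same both times: the oxazol-2-yl member lies lower at B3LYP-D3(BJ)/def2-SVP and at ωB97M-V/def2-TZVP.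

How often such an estimate holds was counted on some computed cases of the class; for further cases it may hold less often.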